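Let us look at what sits on the reacting atoms in `[N-:5]=[N+:8]=[O:4].CCC[CH:7]=[CH2:1]>>CCC[C@H:7]1[N:5]=[N:8][O:4][CH2:1]1`. On the alkene, C7 carries the propyl group and one hydrogen, and C1 is a bare methylene end. In the other partner the chain runs from N5, with its formal negative charge, through N8, with its formal positive charge, to O4. Two bonds must form: O4-C1 and N5-C7. Meanwhile O4-N8 and C1-C7 each drop to a single bond. The product ring holds five atoms.

As drawn, from left to right, this step is a 1,3-dipolar cycloaddition of nitrous oxide to an alkene.

The forecaster reasoned that this dipole is a reluctant partner. It would have to bend and give up much of its delocalization before it could bond to the alkene. The forecaster judged the propyl group too weak a donor to change that picture. The climb should therefore be a hard one. The forecaster reasoned that trading two pi bonds for two sigma bonds should release energy. It reasoned that the dipole's lost delocalization and the weak nitrogen-oxygen single bond in the ring would erode that gain. The step should still end downhill by a moderate amount.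

Before we write any number on the board, we fix our terms. Here the level is ωB97M-V/def2-TZVP//B3LYP-D3(BJ)/def2-SVP in the gas phase, energies are told in electronic energy and a barrier is measured from the separated molecules, save where something else is named.

For the saddle point, the calculation gives a 28.8 kcal/mol barrier in electronic energy above the separated molecules at ωB97M-V/def2-TZVP//B3LYP-D3(BJ)/def2-SVP in the gas phase. The blind forecast of 31.0 kcal/mol for the barrier in electronic energy above the separated molecules at ωB97M-V/def2-TZVP//B3LYP-D3(BJ)/def2-SVP in the gas phase came out 2.2 kcal/mol too high.

Now we work through the kinds of energy. Our next entry is a 30.1 kcal/mol barrier in electronic energy with zero-point energy above the separated molecules at ωB97M-V/def2-TZVP//B3LYP-D3(BJ)/def2-SVP in the gas phase. Beneath it we write a 29.1 kcal/mol barrier in enthalpy above the separated molecules at ωB97M-V/def2-TZVP//B3LYP-D3(BJ)/def2-SVP in the gas phase.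

The free energy of activation is the gap in free energy between the saddle point and the starting molecules, the quantity that enters the rate of a step. The calculation has a 40.9 kcal/mol barrier in free energy (harmonic, 1 atm) above the separated molecules at ωB97M-V/def2-TZVP//B3LYP-D3(BJ)/def2-SVP in the gas phase. The treatment of the low modes brings us to a 41.2 kcal/mol barrier in free energy (low modes after Grimme, 1 atm) above the separated molecules at ωB97M-V/def2-TZVP//B3LYP-D3(BJ)/def2-SVP in the gas phase. The standard state is the last thing we vary, and there we arrive at a 39.0 kcal/mol barrier in free energy (harmonic, 1 M) above the separated molecules at ωB97M-V/def2-TZVP//B3LYP-D3(BJ)/def2-SVP in the gas phase. Beside it stands a 39.3 kcal/mol barrier in free energy (low modes after Grimme, 1 M) above the separated molecules at ωB97M-V/def2-TZVP//B3LYP-D3(BJ)/def2-SVP in the gas phase.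

Where does the step lead? The step has a -12.6 kcal/mol reaction energy in electronic energy between the separate, relaxed molecules of the two sides at ωB97M-V/def2-TZVP//B3LYP-D3(BJ)/def2-SVP in the gas phase. The blind forecast of -16.0 kcal/mol for the reaction energy in electronic energy between the separate, relaxed molecules of the two sides at ωB97M-V/def2-TZVP//B3LYP-D3(BJ)/def2-SVP in the gas phase came out 3.4 kcal/mol too low. The path has a -9.3 kcal/mol reaction energy in electronic energy between the minima at the two ends of the path at ωB97M-V/def2-TZVP//B3LYP-D3(BJ)/def2-SVP in the gas phase. Its ends also give a -4.1 kcal/mol reaction energy in electronic energy between the minima at the two ends of the path at B3LYP-D3(BJ)/def2-SVP in the gas phase.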